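Picture what the forecaster had in front of it: the two drawn structures, the list of bonds that change, and the questions to be answered. What did it lack? Any number from the calculation. You can put yourself in the same seat. The reactant is `[H]/N=[C:7](\C[C:2](N)=[O:9])[C:1](=O)O` and the product is `[H]/N=[C:7]1\C[C:2]1(N)[O:9][C:1](=O)O`.

Read the drawings with me. In the reactant the carboxyl carbon C1 is bonded to the imine carbon C7, and one methylene group links C7 to the amide carbon C2, which carries the oxygen O9. In the product C1 is bonded to O9, and C7, the methylene carbon and C2 make a ring of three atoms. So C1-C7 breaks. C1-O9 forms. C2-C7 forms, and that is the ring bond. The double bond C2-O9 drops to a single bond. Which atoms take part at the saddle point? C1, C7, C2 and O9, a ring of four atoms.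

Now the forecast. The forecaster reasoned that the carbon-carbon bond to be given up is a strong one and that its loss would bring small compensation. It thought the amide's stabilisation would be sacrificed and that a three-membered ring in the product should be costly. The forecaster judged the arrangement cramped, with C1 expected to be partly bonded to two atoms at once. It reasoned that the electrophilic carboxyl carbon should help capture by the oxygen, yet it still expected a tall barrier. The forecaster held that an unfavourable product should have a transition state like itself, so it guessed a late one. It expected the breaking bond to be stretched and the new carbon-oxygen contact to be still long.

What does the saddle point look like? The geometry shows C2-C7 at 1.89 Å and C1-O9 at 1.49 Å and C1-C7 at 2.13 Å at the transition state. Lengths are one measure, and bond orders are another; by bond order is meant the Wiberg bond order in the IAO basis, by charge the IAO charge, at B3LYP-D3(BJ)/def2-SVP on the data set's geometries. At the saddle point you find C1-C7 with a bond order of 0.29 at the transition state and C2-O9 with a bond order of 1.08. For the two forming bonds, the bond order of C1-O9 at the transition state, 0.74, is larger than that of C2-C7, 0.38. How far has each bond come? C2-C7 has made 40% of its change in bond order at the transition state, C1-O9 has made 68% of its change in bond order, and C1-C7 has made 69% of its change in bond order. As one figure, on average the three forming and breaking bonds stand at 59% of their change in bond order. The charges there are 0.61 e on C1 and -0.39 e on O9.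

How high is all this? A word on conventions is due here: what follows is electronic energy at B3LYP-D3/TZVP in the gas phase wherever nothing else is named, with each barrier counted from the reactant as the data set optimised it on its own. The energies are the RGD1 data set's own, at B3LYP-D3/TZVP; the set assigned the saddle point to this reaction with a trained classifier and reports no path followed from it at a DFT level; bond orders and charges are ours, at B3LYP-D3(BJ)/def2-SVP on the data set's geometries. The calculation gives a barrier of 98.4 kcal/mol in electronic energy at B3LYP-D3/TZVP in the gas phase (above the reactant as the data set optimised it on its own). Between the two sides it gives a reaction energy of 48.1 kcal/mol in electronic energy at B3LYP-D3/TZVP in the gas phase (between the molecules of the two sides, each as the data set optimised it on its own). For the way back it gives a 50.3 kcal/mol reverse barrier in electronic energy at B3LYP-D3/TZVP in the gas phase (above the product as the data set optimised it on its own).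

Now take the guesses one at a time. On the height: the blind forecast of 58.0 kcal/mol for the barrier in electronic energy at B3LYP-D3/TZVP in the gas phase (above the reactant as the data set optimised it on its own) came out 40.4 kcal/mol too low. On the breaking bond: the blind forecast of 2.10 Å for C1-C7 at the transition state came out 0.03 Å too short, which counts as a hit. On the new bond to oxygen: the forecast of 2.05 Å for C1-O9 came out 0.56 Å too long. On the character of the saddle point: the blind forecast that the transition state would be late does not hold: the transition state is central.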